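Two bonds have to be made in the step `Br/[CH:2]=[CH:8]/[CH:6]=[CH2:9].N#C[C:3]1=[CH:4]CCC1=O>>N#C[C@:3]12C(=O)CC[C@H:4]1[CH2:9][CH:6]=[CH:8][C@H:2]2Br`: C9-C4 forms and C2-C3 forms. No bond has to be broken outright, yet three drawn double bonds give way. C9-C6 drops to a single bond. C8-C2 drops to a single bond. C4-C3 drops to a single bond. C6-C8 rises to a double bond. The new ring of the product has six atoms: C2, C3, C4, C9, C6 and C8. Bromine stands on C2, one end of the diene `[CH2:9]=[CH:6]/[CH:8]=[CH:2]/Br`, and C9, the other end, is a methylene end. The second partner, `N#C[C:3]1=[CH:4]CCC1=O`, is a ketone with a five-membered ring. Its C3 carries the cyano group and is bonded to the carbonyl carbon, and its C4 carries one hydrogen.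

As drawn, from left to right, this step is a Diels-Alder reaction. The ring that holds the reacting double bond sits under the diene's two inner atoms, and the group on that ring's reacting carbon points away from them.

What remains open is the height of the barrier, and for one saddle point that word covers several numbers. From which starting point is the climb counted? How far does the number move when the structures stay as they are and the method of evaluating them changes?

A convention comes first: energies are given in electronic energy at ωB97M-V/def2-TZVP//B3LYP-D3(BJ)/def2-SVP in the gas phase, unless something else is named, and a barrier is counted from the separated molecules. The calculation puts the saddle point at a barrier of 16.8 kcal/mol in electronic energy above the separated molecules at ωB97M-V/def2-TZVP//B3LYP-D3(BJ)/def2-SVP in the gas phase.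

That figure starts from partners at infinite separation. The path has a second possible zero, the complex that the two molecules form at its reactant end. The same saddle point then carries a barrier of 20.1 kcal/mol in electronic energy above the complex of the two partners at ωB97M-V/def2-TZVP//B3LYP-D3(BJ)/def2-SVP in the gas phase. The gap between the two zeros can also be read on the method used for the structures themselves. Counted from the complex of the two partners the barrier in electronic energy at B3LYP-D3(BJ)/def2-SVP in the gas phase is 5.2 kcal/mol higher than counted from the separated molecules. Keep basis-set superposition in mind: with a double-zeta basis, partners that sit close use each other's basis functions, so the complex and the saddle point both come out a few kcal/mol too low relative to the separated molecules.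

The second question concerns the method. Here the structures are frozen and only the evaluation of their energies is exchanged. With the saddle point and the minima on both sides kept as optimised at B3LYP-D3(BJ)/def2-SVP, the barrier in electronic energy above the separated molecules in the gas phase comes to 8.8 kcal/mol at B3LYP-D3(BJ)/def2-SVP, 8.7 kcal/mol at B3LYP-D3(BJ)/6-31G(d), 7.2 kcal/mol at PBE0-D3(BJ)/def2-SVP, 13.3 kcal/mol at ωB97X-D/def2-SVP and 16.8 kcal/mol at ωB97M-V/def2-TZVP. Three of these numbers can also be set, one by one, against the reference of the optimisation. With the functional kept and the basis exchanged, going from B3LYP-D3(BJ)/def2-SVP to B3LYP-D3(BJ)/6-31G(d)//B3LYP-D3(BJ)/def2-SVP, in electronic energy in the gas phase, moves the barrier, counted from the separated molecules, by 0.1 kcal/mol, which counts as about the same. A change of functional at the original basis comes next: going from B3LYP-D3(BJ)/def2-SVP to PBE0-D3(BJ)/def2-SVP//B3LYP-D3(BJ)/def2-SVP, in electronic energy in the gas phase, lowers the barrier, counted from the separated molecules, by 1.6 kcal/mol. One further functional at that basis remains: going from B3LYP-D3(BJ)/def2-SVP to ωB97X-D/def2-SVP//B3LYP-D3(BJ)/def2-SVP, in electronic energy in the gas phase, raises the barrier, counted from the separated molecules, by 4.5 kcal/mol.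

Where does the step lead? The product `N#C[C@:3]12C(=O)CC[C@H:4]1[CH2:9][CH:6]=[CH:8][C@H:2]2Br` has two rings sharing C3 and C4, with C6-C8 as the double bond of the new ring, bromine on C2 and the cyano group on C3. What energy separates the two ends of the path?

The optimisation gives a -31.9 kcal/mol reaction energy in electronic energy between the minima at the two ends of the path at B3LYP-D3(BJ)/def2-SVP in the gas phase. The step shows a -35.5 kcal/mol reaction energy in electronic energy between the minima at the two ends of the path at ωB97M-V/def2-TZVP//B3LYP-D3(BJ)/def2-SVP in the gas phase.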